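In the drawing `CCC(=O)[C:8]1=[CH:6][CH2:2][S:5](=O)(=O)[CH2:4][CH:1]=[C:3]1C>>CCC(=O)/[C:8]([CH:6]=[CH2:2])=[C:3](\C)[CH:1]=[CH2:4].O=[S:5]=O`, a propanoyl group, a ketone with an ethyl group on its far side, sits on C8 and a methyl group sits on the neighbouring ring carbon C3. The step drawn here, read from left to right, is a cheletropic loss of sulfur dioxide from a 2,7-dihydrothiepine 1,1-dioxide to a hexa-1,3,5-triene whose middle double bond is cis along the chain. In the triene that forms, the chain runs cis through the middle double bond, so the two other groups on that bond, one of them a methyl group, stand cis to each other; whether the bond is labelled E or Z depends only on the priority ranks of its groups. In the reactant, S5 carries two oxygens and stands in the seven-membered ring between two methylene carbons, C2 and C4. C2 is bonded to C6 and C4 to C1, and C6 and C1 each bear one hydrogen. C6 is double-bonded to C8, C1 is double-bonded to C3, and a single bond joins C8 and C3. Two bonds break, C2-S5 and C4-S5, and S5 leaves with both its oxygens as sulfur dioxide. C2-C6 rises to a double bond, and so does C1-C4. C8-C3 rises to a double bond as well, while C6-C8 and C3-C1 each drop to a single bond. In the open-chain triene, C8 bears the propanoyl group and a vinyl group ending in C2, and C3 bears the methyl group and a vinyl group ending in C4. Electronic energies in the gas phase, barriers from the reactant at its lowest located minimum; both levels on geometries from B3LYP-D3(BJ)/def2-SVP. 24.3 kcal/mol at B3LYP-D3(BJ)/def2-SVP, 41.4 kcal/mol at ωB97M-V/def2-TZVP: this step's barrier moves by +17.1 kcal/mol between the two. The class's own record, 109 steps computed alike: a median move of +16.9 kcal/mol, eight of ten from +16.1 kcal/mol to +17.3 kcal/mol: this step lies inside that span. What carries over to a next step computed alike is the barrier at B3LYP-D3(BJ)/def2-SVP plus the class's median, with an allowance of 0.8 kcal/mol, as an estimate of the barrier at ωB97M-V/def2-TZVP: the sum lay that near in eight of ten or more of the steps counted. Left as it stands, this step's 24.3 kcal/mol at B3LYP-D3(BJ)/def2-SVP lies 17.1 kcal/mol from its barrier at ωB97M-V/def2-TZVP; with the median added the sum reads 41.2 kcal/mol and misses by 0.2 kcal/mol: within the allowance. This step belongs to the 109 steps counted.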